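The forecaster could see the structures and the bonds that change. The forecaster could see no energy, no length and no charge from the calculation.

The reaction as drawn is `c1coc([CH2:6][OH:4])n1.COC[N:5]=[CH2:9]>>c1coc([CH:6]=[O:4])n1.COC[NH:5][CH3:9]`. The step drawn here, read from left to right, is an uncatalysed transfer of two hydrogens from an alcohol to an imine. Partner A is `[OH:4][CH2:6]c1ncco1`, which bears C6, O4, H6 and H4, and partner B is `[CH2:9]=[N:5]COC`, which bears N5 and C9.

What do the drawings offer? C6 bears H6, the hydroxyl group with O4 and H4, and the five-membered ring with its oxygen and nitrogen. N5 is joined to C9 by a double bond, C9 is a methylene end, and N5 bears the methoxymethyl group. The drawing moves H6 from C6 to C9 and H4 from O4 to N5. H6-C6 and O4-H4 break, H6-C9 and H4-N5 form. C6-O4 rises to a double bond, and C9-N5 drops to a single bond.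

What would somebody make of this with the structures alone? The forecaster reasoned that no catalyst stood by, so both hydrogens would have to pass through one cyclic transition state. It reasoned that a proton shift between two heteroatoms would be easier than a hydride shift between two carbons. The forecaster expected the ring on C6 to ease the hydride part of the barrier compared with a plain alkyl alcohol. It judged that the open methylene end at C9 would accept the hydride readily. The forecaster reasoned that alcohol plus imine should come out close to thermoneutral or mildly favourable, so the transition state should sit near the middle of the path. The forecaster expected H6-C9 to be somewhat stretched beyond a normal bond at the transition state. It expected H4-N5 to be the shorter of the two forming bonds. The forecaster concluded with a figure for the barrier.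

How high is the climb? For the energies that answer this, unless the sentence names something else, read every energy as electronic energy at ωB97M-V/def2-TZVP on geometries from B3LYP-D3(BJ)/def2-SVP in the gas phase and every barrier as measured from the complex of the two partners. Reshaping the two partners is the cost to look at to begin with.

The 59.9 kcal/mol of electronic energy to distort partner A, the 9.6 kcal/mol of electronic energy to distort partner B and the electronic interaction energy of -52.2 kcal/mol between them add up to the barrier of 17.3 kcal/mol in electronic energy above the separated molecules at B3LYP-D3(BJ)/def2-SVP in the gas phase. The step as a whole carries a -3.4 kcal/mol reaction energy at ωB97M-V/def2-TZVP//B3LYP-D3(BJ)/def2-SVP in the gas phase, in electronic energy, between the minima at the two ends of the path. The climb itself comes out as a barrier of 38.8 kcal/mol at ωB97M-V/def2-TZVP//B3LYP-D3(BJ)/def2-SVP in the gas phase, in electronic energy, above the complex of the two partners. The blind forecast of 32.0 kcal/mol for the barrier in electronic energy above the complex of the two partners at ωB97M-V/def2-TZVP//B3LYP-D3(BJ)/def2-SVP in the gas phase turned out 6.8 kcal/mol too low.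

How far apart are the atoms at the top of that climb? Take the new carbon-hydrogen bond at C9. The optimised transition state has H6-C9 measuring 1.54 Å at the transition state, on the way to H6-C9 measuring 1.11 Å at the product end of the path. The blind forecast of 1.38 Å for H6-C9 at the transition state turned out 0.16 Å too short.

The nitrogen end of the ring of atoms is the next place to look. In the calculation, the saddle point has H4-N5 measuring 1.16 Å, on the way to H4-N5 measuring 1.02 Å at the product end of the path. The blind forecast of 1.28 Å for H4-N5 at the transition state turned out 0.12 Å too long.

And the two bonds that break on partner A? The path starts from H6-C6 measuring 1.11 Å at the reactant end of the path and O4-H4 measuring 0.98 Å. The saddle point has H6-C6 measuring 1.27 Å at the transition state and O4-H4 measuring 1.34 Å.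

Do the frontier orbitals favour one direction between the partners? The gap from the HOMO of partner A to the LUMO of partner B at B3LYP-D3(BJ)/def2-SVP, 6.6 eV, and the gap from the HOMO of partner B to the LUMO of partner A at B3LYP-D3(BJ)/def2-SVP, 6.4 eV, are about the same.

Does charge pass between them? For this and for the bonds, the charges are IAO charges and the bond orders are of Wiberg's kind, in the IAO basis, at B3LYP-D3(BJ)/def2-SVP. Partner A has taken up 0.03 e of charge at the transition state, and partner B has given up 0.03 e of charge at the transition state.

How far has each bond come at the saddle point? The two forming bonds are the natural place to begin. H6-C9 stands at 34% of its change in bond order at the transition state, and H4-N5 stands at 60% of its change in bond order. The two breaking bonds come next. H6-C6 stands at 36% of its change in bond order, and O4-H4 stands at 60% of its change in bond order. Between the heavy atoms, the computed structure has C6-O4 with a bond order of 1.27 and C9-N5 with a bond order of 1.46.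

Where, then, does the saddle point stand between the two ends of the path? On average the four forming and breaking bonds stand at 47% of their change in bond order, and the structure has a synchronicity of 0.82 at the transition state. The blind forecast that the transition state would be central holds: this is a central transition state.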